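`CC(C)(C)[C:8]1=[C:1](C(F)(F)F)[N:9](C)[C:3](=[O:4])[C:2]1=O>>CC(C)(C)[C:8](=[C:2]=O)/[C:1](C(F)(F)F)=[N:9]/C.[C-:3]#[O+:4]`

`CC(=O)N(C)[C:8]1=[C:1](C(F)(F)F)[N:9](C)[C:3](=[O:4])[C:2]1=O>>CC(=O)N(C)[C:8](/[C:1](C(F)(F)F)=[N:9]/C)=[C:2]=O.[C-:3]#[O+:4]`

As drawn, from left to right, either reaction is a loss of carbon monoxide from a pyrrole-2,3-dione to an imidoylketene.

Same in both reactions: the ring and everything on it, apart from one group. Each reactant is a five-membered ring with one nitrogen and two adjacent carbonyl groups. Going round it: N9 carries a methyl group, C1 carries a trifluoromethyl group and is double-bonded to C8, C2 is a ketone carbon, and C3, with O4 on it, closes the ring back to N9.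

Two bonds break, N9-C3 and C3-C2, and no bond between a new pair of atoms forms. Those two cuts take C3 out of the ring with O4 still on it. N9-C1 rises to a double bond, C8-C1 drops to a single bond, C2-C8 rises to a double bond, and C3-O4 rises to a triple bond.

The products are an open chain and carbon monoxide, which is C3 and O4. In the chain, N9 is an imine nitrogen that still has its methyl group, C1 still has its trifluoromethyl group, and C8, C2 and the oxygen on C2 make up the ketene unit.

The changed group sits on C8. In the tert-butyl member, C8 bears a quaternary carbon with three methyl groups. In the acetyl(methyl)amino member, C8 bears a nitrogen with one methyl group and one acetyl group. C8 is an end of neither breaking bond. It is bonded to C2, which loses C3-C2, and it is an end of both C2-C8 and C8-C1. The group stays on C8 in the imidoylketene.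

Both kinds of energy are asked on one set of geometries, optimised at B3LYP-D3(BJ)/def2-SVP, with the harmonic frequencies from there; the two barriers have one kind of zero: the reactant at its lowest located minimum; the barriers are told at B3LYP-D3(BJ)/def2-SVP, in the gas phase, all of them; a gap is called only where it is larger than 1.0 kcal/mol; 298.15 K and 1 atm, ideal gas, are the conditions of the free energies.

The tert-butyl member's barrier stands at 51.1 kcal/mol and the acetyl(methyl)amino member's at 49.8 kcal/mol in electronic energy: the acetyl(methyl)amino member has the lower one, by 1.3 kcal/mol.

In free energy one finds a barrier of 47.5 kcal/mol for the tert-butyl member and of 44.5 kcal/mol for the acetyl(methyl)amino member; between the two lies a gap of 3.0 kcal/mol, the acetyl(methyl)amino member being the lower.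

Going from electronic energy to free energy, the barrier of the tert-butyl member moves by -3.6 kcal/mol, that of the acetyl(methyl)amino member by -5.3 kcal/mol; the gap between the two, counted as the acetyl(methyl)amino member's barrier less the tert-butyl member's, changes from -1.3 kcal/mol to -3.0 kcal/mol, by 1.7 kcal/mol.

Among 202 counted pairs that 139 reactions of the class form, barriers move by 4.6 kcal/mol in the median, gaps by 0.3 kcal/mol, each taken without its sign; in eight of ten pairs the gap moves by 0.8 kcal/mol at most; where the gap is called in electronic energy, in 139 pairs, the order holds in free energy in 133, turns in none and is too close to call in 6; this pair is among those counted.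

When a further pair of the class is taken up, take the gap in electronic energy as the estimate of the gap in free energy, usually to within 0.8 kcal/mol; against a gap's 0.3 kcal/mol, a barrier's own median move is 4.6 kcal/mol: twice as much or more; none of these numbers says how accurate the harmonic treatment is.

The gap of this pair moves by 1.7 kcal/mol, which lies beyond the 0.8 kcal/mol of eight in ten; the pair's order holds: the acetyl(methyl)amino member has the lower barrier in electronic energy and in free energy.

How often such an estimate holds was counted on some computed cases of the class; for further cases it may hold less often.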